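Where on its path does the saddle point of the step `[CH3:6][OH:7].C1COC(C[CH:9]=[O:2])O1>>[CH2:6]=[O:7].C1COC(C[CH2:9][OH:2])O1` lie, and where does that place the step among the steps of its class?

The bonds to be made are H6-C9 and H7-O2, and the bonds to be broken are H6-C6 and O7-H7. Two bonds form and two break, and each of the four joins a heavy atom to a hydrogen. C6-O7 rises to a double bond, and C9-O2 drops to a single bond. As drawn, from left to right, this step is an uncatalysed transfer of two hydrogens from an alcohol to a carbonyl group.

The alcohol is methanol, `[CH3:6][OH:7]`. Its C6 carries H6 and two unnamed hydrogens, and its O7 carries H7. C6 has no carbon group on it: O7 is its only neighbour besides the three hydrogens.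

The carbonyl partner is the aldehyde `[O:2]=[CH:9]CC1OCCO1`. Its C9 is the carbonyl carbon, double-bonded to O2, and it carries one hydrogen of its own and a methylene group. That methylene group joins C9 to the acetal carbon of a dioxolane ring. This ring has five members, three carbons and two oxygens, and the acetal carbon stands between the two oxygens. The acetal carbon therefore sits two bonds away from C9, and the ring oxygens sit three bonds away from it. The atoms of the ring carry no labels, and the ring is drawn unchanged on both sides of the arrow.

On the right stand formaldehyde, `[CH2:6]=[O:7]`, and the alcohol `[OH:2][CH2:9]CC1OCCO1`. In formaldehyde, C6 keeps its two unnamed hydrogens and is now the carbonyl carbon, with O7 as the carbonyl oxygen. In the new alcohol, C9 carries the former H6 beside its own hydrogen and keeps the methylene group, and O2 carries the former H7 as a hydroxyl group.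

Read across the arrow, H6 passes from carbon to carbon, from C6 to C9, and H7 passes from oxygen to oxygen, from O7 to O2. The carbon of the alcohol ends as a carbonyl carbon, and the carbon of the carbonyl group ends as an alcohol carbon. All of this happens in the same step, with the four named atoms of the two hydrogen-bearing bonds and the two hydrogens as its reacting centre.

How far a bond has come means the share that it has made of its change in Wiberg bond order between the path's two ends; energies are electronic, at B3LYP-D3(BJ)/def2-SVP, in the gas phase, counted from the complex of the two partners. The barrier comes to 32.6 kcal/mol, the reaction energy to +6.7 kcal/mol. The saddle point in numbers: H6-C9 1.34 Å (bond order 0.46), H7-O2 1.18 Å (bond order 0.45), H6-C6 1.33 Å (bond order 0.47) and O7-H7 1.21 Å (bond order 0.42). On the mean the four forming and breaking bonds have come 50% of their way at the saddle point; the 125 steps of its class computed alike show a median of 51%, eight of ten between 48% and 53%: this step lies inside that span. Cut in two at their median reaction energy, +6.0 kcal/mol, these steps part so: the less uphill half has its saddle points at a median of 50%, the other half at 52%: in this class the bonds have come less far at the saddle points of the less uphill steps; this step is of the more uphill half. Beside two other classes computed alike, from the most downhill on, each with its median reaction energy and the median of how far the bonds have come at its saddle points: 255 steps of the kind a loss of carbon dioxide from a dioxazolone to an isocyanate (the Lossen type): -46.1 kcal/mol, 45%; 43 steps of the kind an uncatalysed four-centre hydrosilylation of carbon dioxide: -12.1 kcal/mol, 49%; this step's own class, 125 steps: +6.0 kcal/mol, 51%. In this step's class the bonds have come within 3 points of the class's median in eight of ten or more of the steps: so much to allow for on a next step of the class; less far the less uphill that next step is.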